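Across `[CH:8]#[N+:7][NH-:3].c1csc([C:4]#[CH:1])c1>>c1csc(-[c:4]2[cH:8][n:7][nH:3][cH:1]2)c1`, two bonds have to be made, C8-C4 and N3-C1, and no atom leaves its partner.

The step drawn here, read from left to right, is a 1,3-dipolar cycloaddition of a nitrile imine to an alkyne.

On the left stands the nitrile imine `[CH:8]#[N+:7][NH-:3]`, a chain of three heavy atoms: C8 carries one hydrogen and a triple bond to N7, N7 carries the formal positive charge and a single bond to N3, and N3 carries one hydrogen and the formal negative charge. Its partner `[CH:1]#[C:4]c1cccs1` is a thiophene with an ethynyl group on the ring carbon next to sulfur: C4 is bonded to that ring carbon and by a triple bond to C1, the terminal carbon, which carries one hydrogen. On the right stands one neutral molecule, `c1csc(-[c:4]2[cH:8][n:7][nH:3][cH:1]2)c1`, a pyrazole linked to the thiophene by a single bond. The new bonds join the carbon end of the nitrile imine to the substituted alkyne carbon and its nitrogen end to the terminal alkyne carbon. The pyrazole ring has five atoms, in the order C8, N7, N3, C1, C4, and is drawn aromatic. C8-N7 and C4-C1, drawn triple in the reactants, are ring bonds of the product. C4, between C8 and C1, bears the thiophene.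

Each reaction energy is taken between the separate, relaxed molecules of the two sides; the geometries come from B3LYP-D3(BJ)/def2-SVP and stay the same at both levels; electronic energies in the gas phase are used throughout. This step's reaction energy is -107.4 kcal/mol at M06-2X/def2-TZVP and -110.5 kcal/mol at ωB97M-V/def2-TZVP, a shift of -3.1 kcal/mol. Among the 384 steps counted for this class, the median shift is -4.0 kcal/mol and eight of ten fall between -5.1 kcal/mol and -3.1 kcal/mol; this step is among those counted and lies at the upper end of that span. Given a further step of the class, take 4.0 kcal/mol off the value at M06-2X/def2-TZVP, and the result estimates that step's reaction energy at ωB97M-V/def2-TZVP, with a margin of 1.1 kcal/mol, as far as that span reaches from the median; such a margin covers the move from one level to the other and says nothing of the error left at the second. On this step: -107.4 kcal/mol less 4.0 kcal/mol gives -111.4 kcal/mol; at ωB97M-V/def2-TZVP the calculation gives -110.5 kcal/mol, 0.9 kcal/mol away, inside the margin.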